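Notes to self on this step, forecast against calculation.

The forecaster could see the structures, the bonds that change, the level and the medium, and it could see no number from the calculation. The step as drawn is `COc1cccc([C@:2]2(C(F)(F)F)[CH2:1][C:5](=O)[O:6]2)c1>>COc1cccc([C:2](C(F)(F)F)=[CH2:1])c1.O=[C:5]=[O:6]`. The step drawn here, read from left to right, is a loss of carbon dioxide from a beta-lactone ([2+2] cycloreversion to an alkene).

Reading the left side first: it holds a four-membered ring. Going round it, C2 is bonded to C1, C1 to C5, C5 to O6 and O6 back to C2. C5 also carries a carbonyl oxygen. C2 carries the trifluoromethyl group and an aryl ring, and the methoxy group sits meta to C2 on that aryl ring. C1 is a bare methylene. The right side has two molecules, `[CH2:1]=[C:2](c1cccc(OC)c1)C(F)(F)F` and `O=[C:5]=[O:6]`. C1-C5 and C2-O6 break. C1-C2 rises to a double bond, and so does O6-C5.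

Now the forecaster's line of thought, starting with the two breaking bonds. The forecaster reasoned that C2-O6 would stretch first and furthest as the weaker and more polar ring bond. It expected C1-C5 to trail behind. The forecaster pictured positive charge building on C2 and negative charge building on O6.

The substituents came next, and they should decide how easy that charge buildup would be. The forecaster thought the aryl ring would ease it by conjugation. It assumed the meta methoxy group would add only a weak inductive pull. The forecaster argued that the trifluoromethyl group would work against cation character at C2 and partly cancel the aryl benefit. It judged that the bare methylene would offer no help with the carbon-carbon cleavage.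

For the energy, the forecaster concluded that these effects should leave the barrier below that of a plain lactone. It reasoned that much bond breaking would have to come before carbon dioxide's stability repaid the cost. For the look of the saddle point, the forecaster pictured both ring bonds as partly broken and the new pi bonds as partly formed, and it judged the transition state to be central.

Now the calculation, with geometry to begin with. The ring starts with C1-C5 measuring 1.53 Å at the reactant end of the path and C2-O6 measuring 1.46 Å. Turning to the saddle point, the optimised structure has C1-C5 measuring 1.72 Å at the transition state. The forecast of 1.85 Å for C1-C5 came out 0.13 Å too long, which counts as a hit. On the oxygen side of the ring there is C2-O6 measuring 2.25 Å. The forecast of 2.10 Å for C2-O6 came out 0.15 Å too short, which counts as a hit.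

Next comes the bonding at that same point. For the terms used here, bond orders are Wiberg bond orders in the IAO basis and charges are IAO charges, at B3LYP-D3(BJ)/def2-SVP. The two breaking bonds come out as C1-C5 with a bond order of 0.63 at the transition state and C2-O6 with a bond order of 0.15. The remaining ring bonds stand as C1-C2 with a bond order of 1.20 and O6-C5 with a bond order of 1.49. Taking each breaking bond in turn, C1-C5 has made 33% of its change in bond order, and C2-O6 has made 83% of its change in bond order. On average the two breaking bonds stand at 58% of their change in bond order. The blind forecast that the transition state would be central holds: the transition state is central. Along the path the bonds change in one stage. As for the sequence, along the path C2-O6 changes before C1-C5.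

Now the height of the climb. The level is ωB97M-V/def2-TZVP//B3LYP-D3(BJ)/def2-SVP in the gas phase and the energies are given in electronic energy, unless something else is named; a barrier is counted from the reactant at its lowest located minimum. For the overall step the calculation has a -8.6 kcal/mol reaction energy in electronic energy between the separate, relaxed molecules of the two sides at ωB97M-V/def2-TZVP//B3LYP-D3(BJ)/def2-SVP in the gas phase.

Going from the gas phase to a conductor-like polarizable continuum model of toluene at B3LYP-D3(BJ)/def2-SVP, in electronic energy, lowers the barrier, counted from the reactant at its lowest located minimum, by 2.3 kcal/mol. Going from the gas phase to a conductor-like polarizable continuum model of acetonitrile at B3LYP-D3(BJ)/def2-SVP, in electronic energy, lowers the barrier, counted from the reactant at its lowest located minimum, by 4.5 kcal/mol.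

Back in the gas phase, the functionals line up like this: keeping the structures of the saddle point and of the minima on both sides as B3LYP-D3(BJ)/def2-SVP gave them, the barrier in electronic energy above the reactant at its lowest located minimum in the gas phase is 37.4 kcal/mol at B3LYP-D3(BJ)/def2-SVP, 40.6 kcal/mol at PBE0-D3(BJ)/def2-TZVP, 44.0 kcal/mol at ωB97X-D/6-311+G(d,p), 44.4 kcal/mol at ωB97X-D/def2-TZVP and 45.9 kcal/mol at ωB97M-V/def2-TZVP. The blind forecast of 40.0 kcal/mol for the barrier in electronic energy above the reactant at its lowest located minimum at ωB97M-V/def2-TZVP//B3LYP-D3(BJ)/def2-SVP in the gas phase came out 5.9 kcal/mol too low.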